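Read from the drawing `Cl[C:7]#[N+:9][O-:3].CC(C)N(C)[C:2]#[N:6]>>CC(C)N(C)[c:2]1[o:3][n:9][c:7](Cl)[n:6]1`, the reacting carbon C7 carries a chlorine atom, and the reacting carbon C2 carries a tertiary amine nitrogen, which in turn bears a methyl group and an isopropyl group. The chlorine-bearing molecule is a nitrile oxide: C7 is triply bonded to N9, N9 carries a formal positive charge, and N9 is singly bonded to O3, which carries a formal negative charge. The other molecule is a cyanamide, whose cyano group consists of C2 triply bonded to N6, and N6 is a terminal atom with no substituent. Each molecule offers two reacting ends: C7 and O3 in the nitrile oxide, with N9 standing between them, and C2 and N6 in the cyanamide. C7-N6 forms between the carbon of the nitrile oxide and the cyano nitrogen, and O3-C2 forms between the oxygen and the cyano carbon. In the same step, C7-N9 and N6-C2 each drop from a triple to a double bond. New in the product is a five-membered ring of O3, N9, C7, N6 and C2, and the two formal charges are gone.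

This reaction's class has a card (a summary in numbers, counted over reactions of one class), which rests on 33 reactions of our own computing; each is, as drawn, a 1,3-dipolar cycloaddition of a nitrile oxide to a nitrile; all of them pair a nitrile oxide with a nitrile whose cyano group stands on a saturated carbon or an aromatic ring, a cyanoformate ester, a carbamoyl cyanide, a sulfonyl cyanide, or an N,N-disubstituted cyanamide; each holds 8 to 11 non-hydrogen atoms in all. Electronic energies throughout, at ωB97M-V/def2-TZVP//B3LYP-D3(BJ)/def2-SVP in the gas phase; barriers are measured from the separated molecules. From 8.6 kcal/mol to 14.1 kcal/mol run the middle eight tenths of the card's barriers; the median of all is 10.7 kcal/mol. The card's test on itself: each member is left out in turn and given the median of the others; the mean absolute error is 1.8 kcal/mol, and 61% of the estimates lie within two kcal/mol. For this reaction the estimate, the median of the other members, is 10.8 kcal/mol. Calculated, this reaction's barrier is 9.4 kcal/mol. Among the card's barriers this one lies inside the span that holds eight of ten. The estimate is 1.4 kcal/mol too high; this miss is smaller than the card's mean error, 1.8 kcal/mol. At the saddle point, C7-N6 measures 1.97 Å to 2.09 Å in eight of ten of the card's reactions, 2.03 Å by the card's estimate and 2.04 Å in the calculation; O3-C2 measures 2.19 Å to 2.51 Å in eight of ten of the card's reactions, 2.27 Å by the card's estimate and 2.51 Å in the calculation.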